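The question is how high the barrier of the step below is, and how that figure moves with the kind of energy and with the starting point of the count.

The step as drawn is `COC(=O)C[C:5]1=[CH:9][N:6](C(=O)OC)[CH2:1]1>>COC(=O)C[C:5](/[CH:9]=[N:6]/C(=O)OC)=[CH2:1]`. The reactant holds a four-membered ring. N6 carries a methoxycarbonyl group and is bonded to C1, a ring methylene, and to C9, a ring carbon with one hydrogen. C5 is bonded to C1, holds the double bond to C9, and bears a methylene side chain that ends in the methyl ester. N6-C1 breaks. N6-C9 rises to a double bond, C5-C1 rises to a double bond, and C9-C5 drops to a single bond.

As drawn, from left to right, this step is a ring opening of N-acyl-2-azetines to N-acyl-1-azadienes.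

How high is the saddle point between these two structures? How far does its height move from one kind of energy to the next, and from which minimum is it counted?

Energies are given in electronic energy at ωB97M-V/def2-TZVP//B3LYP-D3(BJ)/def2-SVP in the gas phase and a barrier is counted from the reactant at its lowest located minimum, unless something else is named. The starting figure is the bare one: the step has a barrier that comes to 36.7 kcal/mol in electronic energy above the reactant at its lowest located minimum at ωB97M-V/def2-TZVP//B3LYP-D3(BJ)/def2-SVP in the gas phase. The vibrations enter with the next kind of energy, and the step shows a barrier that comes to 35.2 kcal/mol in electronic energy with zero-point energy above the reactant at its lowest located minimum at ωB97M-V/def2-TZVP//B3LYP-D3(BJ)/def2-SVP in the gas phase. Enthalpy gives a barrier that comes to 35.1 kcal/mol in enthalpy above the reactant at its lowest located minimum at ωB97M-V/def2-TZVP//B3LYP-D3(BJ)/def2-SVP in the gas phase. Free energy, with every vibration treated harmonically, gives a barrier that comes to 34.8 kcal/mol in free energy (harmonic, 1 atm) above the reactant at its lowest located minimum at ωB97M-V/def2-TZVP//B3LYP-D3(BJ)/def2-SVP in the gas phase.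

The treatment of low modes after Grimme gives each vibration an entropy between that of a harmonic oscillator and that of a free rotor, the softer the vibration, the closer to the rotor, while zero-point energy and enthalpy stay harmonic. With this treatment the step has a barrier that comes to 35.0 kcal/mol in free energy (low modes after Grimme, 1 atm) above the reactant at its lowest located minimum at ωB97M-V/def2-TZVP//B3LYP-D3(BJ)/def2-SVP in the gas phase.

The standard state is the remaining setting. The harmonic treatment then gives a barrier that comes to 34.8 kcal/mol in free energy (harmonic, 1 M) above the reactant at its lowest located minimum at ωB97M-V/def2-TZVP//B3LYP-D3(BJ)/def2-SVP in the gas phase. The low-mode treatment gives a barrier that comes to 35.0 kcal/mol in free energy (low modes after Grimme, 1 M) above the reactant at its lowest located minimum at ωB97M-V/def2-TZVP//B3LYP-D3(BJ)/def2-SVP in the gas phase.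

From where is the count made? The reactant is one molecule, so the choice lies between minima of that molecule. Every figure so far starts from its lowest minimum. The path also has a minimum of its own at its reactant end. That starting point gives the step a barrier that comes to 35.3 kcal/mol in electronic energy above the minimum at the reactant end of the path at ωB97M-V/def2-TZVP//B3LYP-D3(BJ)/def2-SVP in the gas phase.

Where does the step lead? The step has a reaction energy of -11.2 kcal/mol in electronic energy between the minima at the two ends of the path at B3LYP-D3(BJ)/def2-SVP in the gas phase. The calculation also returns a reaction energy of -10.8 kcal/mol in electronic energy between the minima at the two ends of the path at ωB97M-V/def2-TZVP//B3LYP-D3(BJ)/def2-SVP in the gas phase.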